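On the board we have `COC(=O)[C:8](C#N)=[N+:4]=[N-:6].C[Se][CH:1]=[CH2:2]>>COC(=O)[C@:8]1(C#N)[N:4]=[N:6][CH2:2][C@H:1]1[Se]C`. One molecule carries a diazo group on a carbon that also bears a methyl ester and a cyano group; the other is a vinyl group attached to a methylseleno group. Two bonds form, C8-C1 and N6-C2, and a five-membered ring with a nitrogen-nitrogen double bond closes. To fix names, partner A is `COC(=O)[C:8](C#N)=[N+:4]=[N-:6]`, which bears N4, N6 and C8, and partner B is `[CH2:2]=[CH:1][Se]C`, which bears C1 and C2. In the calculation, where the path begins, the two partners lie side by side in one complex.

In the order reactant end of the path, transition state, product end, the bonds that change have these Wiberg orders (IAO basis, at B3LYP-D3(BJ)/def2-SVP): C8-C1 0.00, 0.27, 0.95; N6-C2 0.00, 0.50, 1.00; C8-N4 1.28, 1.12, 0.91; C1-C2 1.93, 1.43, 0.99; N4-N6 2.46, 2.22, 1.99.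

N6 is the terminal nitrogen of the diazo group and C2 the methylene end of the vinyl group, while C8 is the diazo carbon and C1 the vinyl carbon next to selenium; among the bonds that form or break the one furthest along at the transition state is N6-C2, which forms, at 50% of its change in bond order; the one least far along is C8-C1, which forms, at 28%. A synchronicity of 1 would mean that the bonds that form or break (C8-C1 and N6-C2) have all gone through the same share of their change in bond order at the transition state; it is 0.73, and the bonds that only change their order are not counted in it. The diazo group and the vinyl group each have to leave their resting shapes on the way to the ring of five reacting atoms, and to reach its shape at the transition state partner A needs 28.3 kcal/mol of electronic energy and partner B 10.7 kcal/mol at B3LYP-D3(BJ)/def2-SVP in the gas phase: the larger part of the distortion is partner A's. Against that cost the computation sets an electronic interaction energy of -24.9 kcal/mol between the two distorted partners at the transition state at B3LYP-D3(BJ)/def2-SVP in the gas phase.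

The IAO charges on the labelled atoms, at B3LYP-D3(BJ)/def2-SVP, in e, again at the reactant end of the path, the transition state and the product end: C8 -0.14, -0.10, 0.00; N4 0.26, 0.08, -0.10; N6 -0.02, -0.02, -0.07; C1 -0.26, -0.27, -0.23; C2 -0.31, -0.27, -0.17.

N4 is the central nitrogen of the diazo group, drawn with a formal positive charge, sitting between C8 and N6; on the way to the transition state N4 has become more negative by 0.18 e: the largest such shift among the labelled atoms. Added up over the changing bonds that end at one atom, the Wiberg orders at the reactant end of the path, at the transition state and at the product end come to: N4 (C8-N4 and N4-N6): 3.74, 3.34, 2.90, at the transition state neither lowest nor highest by as much as 0.10.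

For the closing of the ring from the diazo compound and the vinyl selenide, we arrive at a 21.5 kcal/mol barrier in electronic energy above the separated molecules at ωB97M-V/def2-TZVP//B3LYP-D3(BJ)/def2-SVP in the gas phase.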